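`C[C:11]1=[C:9](C#N)[C@@H:10]2[CH:7]=[CH:2][C@@:8]1(C#N)[CH2:3][CH2:5]2>>C[c:11]1[c:8](C#N)[cH:2][cH:7][cH:10][c:9]1C#N.[CH2:5]=[CH2:3]`

`C[C@@:8]12[CH:2]=[CH:7][C@@H:10]([CH2:5][CH2:3]1)[C:9](C#N)=[C:11]2C>>C[c:8]1[cH:2][cH:7][cH:10][c:9](C#N)[c:11]1C.[CH2:5]=[CH2:3]`

The two reactions drawn here belong to one class: read from left to right, each is a retro-Diels-Alder loss of an alkene from a bicyclooctadiene to an arene.

The cyano member and the methyl member differ at one position: the bridgehead atom C8 carries a cyano group in the cyano member and a methyl group in the methyl member. The rest of the two reactants is the same. Each has two bridgehead atoms, C8 and C10, linked by three bridges: C2-C7, drawn as a double bond; C9-C11, also drawn as a double bond; and the saturated two-carbon bridge C3-C5. C10 carries a hydrogen atom, C9 a cyano group and C11 a methyl group. In both reactions C8-C3 breaks, C10-C5 breaks and C3-C5 rises to a double bond. The changed group sits directly on a reacting atom: C8 is one end of the breaking bond C8-C3. The ring through C8, C2, C7, C10, C9 and C11 stays closed and becomes the benzene ring of the arene, while C3 and C5 leave as ethene. The arene of the cyano member bears cyano groups on C8 and C9 and a methyl group on C11, which stands between them. The arene of the methyl member bears methyl groups on C8 and C11 and a cyano group on C9.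

Gaps of 1.0 kcal/mol or less are left uncalled; the numbers compared are electronic energies in the gas phase; a barrier means, for both members, the height above the reactant at its lowest located minimum; no structure is optimised anew for either level: the geometries are those of B3LYP-D3(BJ)/def2-SVP. The cyano member comes to a barrier of 29.0 kcal/mol at B3LYP/def2-SVP, the methyl member to one of 30.8 kcal/mol; between the two lies a gap of 1.8 kcal/mol, the cyano member being the lower. At B3LYP-D3(BJ)/def2-SVP the calculation gives 27.9 kcal/mol for the cyano member and 29.5 kcal/mol for the methyl member; the gap is 1.6 kcal/mol, and the lower barrier is the cyano member's. The barriers move by -1.1 kcal/mol for the cyano member and by -1.3 kcal/mol for the methyl member between B3LYP/def2-SVP and B3LYP-D3(BJ)/def2-SVP; the gap between the two, counted as the methyl member's barrier less the cyano member's, changes from +1.8 kcal/mol to +1.6 kcal/mol, by 0.2 kcal/mol. Over 101 counted pairs, made of 106 reactions of this class, barriers move by 1.1 kcal/mol in the median, gaps by 0.1 kcal/mol, each taken without its sign; in eight of ten pairs the gap moves by 0.2 kcal/mol at most; among the 44 pairs with a called gap at B3LYP/def2-SVP the order is the same at B3LYP-D3(BJ)/def2-SVP for 43, the other way round for none and too close to call for 1; this pair is among those counted. Turning to a further pair of the class, the gap at B3LYP/def2-SVP stands for the gap at B3LYP-D3(BJ)/def2-SVP, give or take 0.2 kcal/mol in eight cases of ten; against a gap's 0.1 kcal/mol, a barrier's own median move is 1.1 kcal/mol: twice as much or more; these numbers leave aside how near either level comes to the truth. This pair's gap moves by 0.2 kcal/mol, within the allowance of 0.2 kcal/mol; and the order stands: the lower barrier is the cyano member's at B3LYP/def2-SVP and at B3LYP-D3(BJ)/def2-SVP.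

How often such an estimate holds was counted on some computed cases of the class; for further cases it may hold less often.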